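Question: how does the fragmentation of `C#[C:4][CH2:7]/[N:3]=[CH:5]/C` into `C=[N+]=[C-]C` and `C#C` run, how stretched are the changing bonds at the saddle point, and how high is the barrier?

The forecaster pictured a cyclic shift on seeing the structures, in which H5 would leave C5 for C4 while the link between C7 and C4 gives way. The labelled reaction is `C#[C:4][CH2:7]/[N:3]=[CH:5]/C>>C[C-:5]=[N+:3]=[CH2:7].C#[CH:4]`. As drawn, C5-H5 breaks, C4-H5 forms and C7-C4 breaks. One fragment is drawn with a formal positive charge on N3 and a formal negative charge on C5, the two atoms standing next to each other. The other fragment carries the former H5 on C4.

The forecaster judged the charged fragment to be a poor product, with little that could steady its neighbouring charges. It reasoned that the bonds given up would be repaid only in part by the bonds won. The forecaster concluded that the step should cost a great deal of energy, and that the transition state should therefore look like the products. On the geometry it expected the carbon-carbon bond to be strongly stretched, and it expected the new bond to H5 to be fairly short already. The forecaster thought the methyl group on C5 would give the developing carbanion-like centre only weak support. It reasoned that the linear carbon taking up the hydrogen would have to bend, which should add to the cost. From all this the forecaster expected a barrier above the usual range of cyclic one-step rearrangements.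

Now the calculation, geometry to begin with. In the optimised saddle point the reacting atoms form a ring of five atoms. The hydrogen is the natural place to start. The reactant end of the path has C5-H5 measuring 1.11 Å at the reactant end of the path. At the saddle point the same bond appears as C5-H5 measuring 1.84 Å at the transition state. The bond that receives the hydrogen is found as C4-H5 measuring 1.16 Å, and for comparison the product side has C4-H5 measuring 1.08 Å at the product end of the path. On this distance, the blind forecast of 1.33 Å for C4-H5 at the transition state came out 0.17 Å too long.

The carbon-carbon bond comes next. It starts as C7-C4 measuring 1.47 Å at the reactant end of the path. The saddle point has C7-C4 measuring 2.02 Å at the transition state. The forecast of 2.10 Å for C7-C4 came out 0.08 Å too long, which counts as a hit.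

How far has each bond come in terms of bonding? A convention is needed here: by bond order is meant the Wiberg bond order in the IAO basis, by charge the IAO charge, at B3LYP-D3(BJ)/def2-SVP. For the hydrogen's new partner, C4-H5 has covered 83% of the way to its product bond order at the transition state. For its old partner, C5-H5 has covered 83% of the way to its product bond order. For the bond between the two fragments, C7-C4 has covered 61% of the way to its product bond order. The link from the methylene carbon to nitrogen belongs to the ring as well, and the computed structure shows C7-N3 with a bond order of 1.37. Over the set, the three forming and breaking bonds have made 76% of their change in bond order on average. As to where the saddle point lies on the path, the blind forecast that the transition state would be late holds: the transition state is late.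

The energies remain, and they need a convention as well: what follows is electronic energy at ωB97M-V/def2-TZVP on geometries from B3LYP-D3(BJ)/def2-SVP in the gas phase wherever nothing else is named, with each barrier counted from the minimum at the reactant end of the path. Between the two ends of the path the calculation finds a reaction energy in electronic energy between the minima at the two ends of the path at ωB97M-V/def2-TZVP//B3LYP-D3(BJ)/def2-SVP in the gas phase that comes to 52.3 kcal/mol. The height of the saddle point was evaluated with three functionals: the barrier in electronic energy above the minimum at the reactant end of the path in the gas phase, always with the saddle point and the minima on both sides as optimised at B3LYP-D3(BJ)/def2-SVP, comes to 64.7 kcal/mol at B3LYP-D3(BJ)/def2-SVP, 71.9 kcal/mol at M06-2X/def2-TZVP and 73.3 kcal/mol at ωB97M-V/def2-TZVP. Regarding that height, the blind forecast of 58.0 kcal/mol for the barrier in electronic energy above the minimum at the reactant end of the path at ωB97M-V/def2-TZVP//B3LYP-D3(BJ)/def2-SVP in the gas phase came out 15.3 kcal/mol too low.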